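I look at `COC(OC)[N+:9]([CH-:5][C:2](C)=[CH2:3])=[CH2:7]>>COC(OC)[N:9]1[CH:5]=[C:2](C)[CH2:3][CH2:7]1` and list the bonds. C7-C3 has to form, and it is the one new bond. No bond breaks as drawn. N9-C7 drops to a single bond. C2-C3 drops to a single bond. C5-C2 rises to a double bond.

As drawn, from left to right, this step is a 1,5-electrocyclisation of a C-vinyl azomethine ylide.

I read the left side with care. N9 carries the formal plus charge and C5 the formal minus charge. N9 also bears the dimethoxymethyl group. C2 bears a methyl group. Neither group is touched by any bond I listed. C7 is a methylene end, and C3 is a methylene end. Those two ends meet, so a ring closes. I count its atoms: N9, C5, C2, C3, C7. That makes a five-membered ring. On the right both formal charges are gone. The methyl group stays on C2, which is now a ring carbon.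

The structures are done, so I turn to energies. How high is the barrier to joining C7 to C3? How far does that number differ from one level to the next? And what does each level give for the whole step?

I fix my structures now. The saddle point and the minima on both sides were optimised at B3LYP-D3(BJ)/def2-SVP in the gas phase. Every other level is a single point on those structures.

Energies are given in electronic energy at B3LYP-D3(BJ)/def2-SVP in the gas phase, unless something else is named, and a barrier is counted from the reactant at its lowest located minimum. For the closure of C7-C3, the calculation finds an 8.1 kcal/mol barrier at B3LYP-D3(BJ)/def2-SVP in the gas phase, in electronic energy, above the reactant at its lowest located minimum. My first single point brings an 8.1 kcal/mol barrier at B3LYP/6-31G(d)//B3LYP-D3(BJ)/def2-SVP in the gas phase, in electronic energy, above the reactant at its lowest located minimum. The second single point brings a 7.7 kcal/mol barrier at M06-2X/6-311+G(d,p)//B3LYP-D3(BJ)/def2-SVP in the gas phase, in electronic energy, above the reactant at its lowest located minimum. With the third I note a 7.1 kcal/mol barrier at ωB97M-V/def2-TZVP//B3LYP-D3(BJ)/def2-SVP in the gas phase, in electronic energy, above the reactant at its lowest located minimum.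

Now I go to the product side. The ring closure carries a reaction energy of -43.5 kcal/mol at B3LYP-D3(BJ)/def2-SVP in the gas phase, in electronic energy, between the reactant and the product, each at its lowest located minimum. My first single point gives a reaction energy of -46.6 kcal/mol at B3LYP/6-31G(d)//B3LYP-D3(BJ)/def2-SVP in the gas phase, in electronic energy, between the reactant and the product, each at its lowest located minimum. The second one gives a reaction energy of -46.8 kcal/mol at M06-2X/6-311+G(d,p)//B3LYP-D3(BJ)/def2-SVP in the gas phase, in electronic energy, between the reactant and the product, each at its lowest located minimum. The third one gives a reaction energy of -49.9 kcal/mol at ωB97M-V/def2-TZVP//B3LYP-D3(BJ)/def2-SVP in the gas phase, in electronic energy, between the reactant and the product, each at its lowest located minimum.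

I return to the barrier and take the shifts against the level of the optimisation, in the order I used. For my first single point, in electronic energy in the gas phase, the change from B3LYP-D3(BJ)/def2-SVP to B3LYP/6-31G(d)//B3LYP-D3(BJ)/def2-SVP moves the barrier, counted from the reactant at its lowest located minimum, by 0.0 kcal/mol, which counts as about the same. For the second, in electronic energy in the gas phase, the change from B3LYP-D3(BJ)/def2-SVP to M06-2X/6-311+G(d,p)//B3LYP-D3(BJ)/def2-SVP moves the barrier, counted from the reactant at its lowest located minimum, by 0.4 kcal/mol, which counts as about the same.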